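Question: in the step `C[C:8]1(N)[C:5](=O)[NH:2][CH2:6]1>>C[C:8](N)=[CH2:6].O=[C:5]=[NH:2]`, which bonds change between which atoms, what do those atoms carry, what is the barrier in two kinds of calculation, and what allowance does that give for a next step of its class?

C8-C5 breaks, C6-N2 breaks, C8-C6 rises to a double bond and N2-C5 rises to a double bond. A class means here the same pattern of bonds that form, break or change their order, between the same elements; its members are steps of two public data sets, computed anew. The reactant `C[C:8]1(N)[CH2:6][NH:2][C:5]1=O` is a lactam with a four-membered ring, which runs from C8 to the carbonyl carbon C5, on to N2, on to the methylene carbon C6 and back to C8. Besides C5 and C6, C8 carries a methyl group and an amino group, and it has no hydrogen. C5 carries the carbonyl oxygen and forms the amide unit of the ring with N2. N2 carries one hydrogen and C6 carries two. The two bonds that break lie opposite each other in the drawn ring, and the other two ring bonds are the ones that gain order, so all four ring bonds take part. The methyl group, the amino group, the carbonyl oxygen and the hydrogens stay on the atoms that carry them from start to finish. At the saddle point C8, C5, N2 and C6 form a ring of four atoms. One cyclic molecule gives two open-chain molecules. The enamine `[CH2:6]=[C:8](C)N` has its double bond between C8, with the methyl and amino groups, and the methylene end C6. The other product, isocyanic acid `[NH:2]=[C:5]=O`, has C5 doubly bonded to both oxygen and N2, and N2 bears its hydrogen.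

Counted from the minimum at the reactant end of the path: electronic energies, gas phase, geometries from B3LYP-D3(BJ)/def2-SVP throughout. From M06-2X/def2-TZVP to ωB97M-V/def2-TZVP this step's barrier goes from 56.2 kcal/mol to 56.0 kcal/mol: by -0.2 kcal/mol. Its class, 85 steps computed alike, has a median of +0.6 kcal/mol for that change, with eight of ten from -0.3 kcal/mol to +1.7 kcal/mol: this step lies inside that span. The barrier at M06-2X/def2-TZVP with the class's median added came within 1.1 kcal/mol of the barrier at ωB97M-V/def2-TZVP in eight of ten or more of these steps: allow for as much on a next step of the class. This step's own sum, 56.8 kcal/mol, misses its barrier at ωB97M-V/def2-TZVP by 0.8 kcal/mol: within the allowance; without the median added the miss is 0.2 kcal/mol; this step is itself among the 85 steps counted.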